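All four paths start from the same pair of molecules, the dipole `CC/[CH:6]=[N+:4](/C)[CH2-:3]` and the alkene `C[C:8](CO)=[CH2:7]`. The dipole carries a formal negative charge on C3 and a formal positive charge on N4, and N4 is double-bonded to C6, which bears the ethyl group. In the alkene, C7 is a methylene end double-bonded to C8, which bears a methyl group and a hydroxymethyl group. On each path two bonds form, each running from an end of the dipole to an alkene carbon; C6-N4 drops to a single bond, and C7-C8 drops to a single bond. Each product holds a ring of five atoms: N4, C3, C6, C7 and C8.

Where do the paths part? With the substituted carbons apart, C6-C7 and C3-C8 form, as in `CC/[CH:6]=[N+:4](/C)[CH2-:3].C[C:8](CO)=[CH2:7]>>CC[C@@H:6]1[N:4](C)[CH2:3][C@:8](C)(CO)[CH2:7]1`. With the substituted carbons bonded, C6-C8 and C3-C7 form, as in `CC/[CH:6]=[N+:4](/C)[CH2-:3].C[C:8](CO)=[CH2:7]>>CC[C@@H:6]1[N:4](C)[CH2:3][CH2:7][C@:8]1(C)CO`. Each pairing goes by two names, endo and exo, with the methyl group as reference. The endo substituted carbons apart path leads to `CC[C@H]1C[C@@](C)(CO)CN1C`, the endo substituted carbons bonded path to `CC[C@@H]1N(C)CC[C@]1(C)CO`, the exo substituted carbons apart path to `CC[C@@H]1C[C@@](C)(CO)CN1C` and the exo substituted carbons bonded path to `CC[C@H]1N(C)CC[C@]1(C)CO`.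

One definition has to stand in place: bond orders are Wiberg bond orders in the IAO basis, at B3LYP-D3(BJ)/def2-SVP. What, then, has to be known? How far have the new bonds come at each transition state? Does one bond of a pair run out in front? What barrier belongs to each path, and can the barriers be told apart?

Start with the endo substituted carbons apart path. C6-C7 has covered 24% of the way to its product bond order at the transition state of the endo substituted carbons apart path, and C3-C8 has covered 24% of the way to its product bond order. What barrier goes with that structure? The terms have to be fixed before any height is quoted: unless the sentence names something else, read every energy as electronic energy at ωB97M-V/def2-TZVP on geometries from B3LYP-D3(BJ)/def2-SVP in the gas phase and every barrier as measured from the separated molecules. This path has a barrier of 2.9 kcal/mol in electronic energy above the separated molecules at ωB97M-V/def2-TZVP//B3LYP-D3(BJ)/def2-SVP in the gas phase on the endo substituted carbons apart path.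

Now the endo substituted carbons bonded path. C6-C8 has covered 24% of the way to its product bond order at the transition state of the endo substituted carbons bonded path, and C3-C7 has covered 27% of the way to its product bond order. It shows a barrier of 3.8 kcal/mol in electronic energy above the separated molecules at ωB97M-V/def2-TZVP//B3LYP-D3(BJ)/def2-SVP in the gas phase on the endo substituted carbons bonded path.

Next, the exo substituted carbons apart path. C6-C7 has covered 24% of the way to its product bond order at the transition state of the exo substituted carbons apart path, and C3-C8 has covered 22% of the way to its product bond order. The calculation gives it a barrier of 1.9 kcal/mol in electronic energy above the separated molecules at ωB97M-V/def2-TZVP//B3LYP-D3(BJ)/def2-SVP in the gas phase on the exo substituted carbons apart path.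

That leaves the exo substituted carbons bonded path. C6-C8 has covered 26% of the way to its product bond order at the transition state of the exo substituted carbons bonded path, and C3-C7 has covered 29% of the way to its product bond order. It has a barrier of 4.0 kcal/mol in electronic energy above the separated molecules at ωB97M-V/def2-TZVP//B3LYP-D3(BJ)/def2-SVP in the gas phase on the exo substituted carbons bonded path.

Can the two paths with the substituted carbons apart be separated by their barriers? For this pair, the barrier in electronic energy above the separated molecules at ωB97M-V/def2-TZVP//B3LYP-D3(BJ)/def2-SVP in the gas phase of the endo substituted carbons apart path and that of the exo substituted carbons apart path lie 1.0 kcal/mol apart, which counts as about the same. The exo substituted carbons apart path and the endo substituted carbons apart path lie too close to name a winner.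

How do these two stand beside the paths with the substituted carbons bonded? The barrier in electronic energy above the separated molecules at ωB97M-V/def2-TZVP//B3LYP-D3(BJ)/def2-SVP in the gas phase on the exo substituted carbons apart path, 1.9 kcal/mol, is lower than that on the endo substituted carbons bonded path, 3.8 kcal/mol. The barrier in electronic energy above the separated molecules at ωB97M-V/def2-TZVP//B3LYP-D3(BJ)/def2-SVP in the gas phase on the endo substituted carbons apart path, 2.9 kcal/mol, is lower than that on the exo substituted carbons bonded path, 4.0 kcal/mol. Within the bonded pair, the barrier in electronic energy above the separated molecules at ωB97M-V/def2-TZVP//B3LYP-D3(BJ)/def2-SVP in the gas phase on the endo substituted carbons bonded path, 3.8 kcal/mol, and that on the exo substituted carbons bonded path, 4.0 kcal/mol, are about the same. The series spans a range of 2.1 kcal/mol between the lowest and the highest value of the barrier in electronic energy above the separated molecules at ωB97M-V/def2-TZVP//B3LYP-D3(BJ)/def2-SVP in the gas phase in the series.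

What of the transition states themselves: does either new bond run out in front anywhere? C3-C8 and C6-C7 are about equally far along at the transition state of the endo substituted carbons apart path, and at the transition state of the exo substituted carbons apart path, C6-C7 and C3-C8 are about equally far along. C3-C7 and C6-C8 are about equally far along at the transition state of the endo substituted carbons bonded path, and at the transition state of the exo substituted carbons bonded path, C3-C7 and C6-C8 are about equally far along. A single figure per path puts the same question another way. The endo paths have a synchronicity of 0.98 at the transition state of the endo substituted carbons apart path and a synchronicity of 0.96 at the transition state of the endo substituted carbons bonded path. The exo paths have a synchronicity of 0.97 at the transition state of the exo substituted carbons apart path and a synchronicity of 0.94 at the transition state of the exo substituted carbons bonded path.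

Where along the path do these saddle points stand? The transition state is early in all four paths.

What energy separates each product from the starting pair? In rising order of the reaction energy in electronic energy between the separate, relaxed molecules of the two sides at ωB97M-V/def2-TZVP//B3LYP-D3(BJ)/def2-SVP in the gas phase: the endo substituted carbons apart path, -73.2 kcal/mol, and the endo substituted carbons bonded path, -72.8 kcal/mol, and the exo substituted carbons apart path, -72.5 kcal/mol, about the same; the exo substituted carbons bonded path, -70.4 kcal/mol.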